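`N#C[S@@:9](=[O:3])[S:2][CH2:1]c1ccccc1`

S9 carries a cyano group and the doubly bonded oxygen O3. S2 links S9 to C1, a carbon that holds a phenyl ring and the hydrogen H1. The step as drawn is `N#C[S@@:9](=[O:3])[S:2][CH2:1]c1ccccc1>>N#C[S:9][OH:3].c1ccc([CH:1]=[S:2])cc1`. Reading across, H1-O3 forms, H1-C1 breaks and S2-S9 breaks, while C1-S2 rises to a double bond and S9-O3 drops to a single bond. The step drawn here, read from left to right, is a syn elimination of a thiosulfinate over five centres, giving a thiocarbonyl compound and a sulfenic acid. At the transition state the reacting atoms form a ring of five atoms.

Two features should make this step easier. The forecaster reasoned that S2-S9 was long and weak, and that the cyano group would help S9 leave. The phenyl ring should support the growing double bond at C1 by conjugation. The cyano group would also make O3 a weaker base and so slightly raise the cost of moving H1. The forecaster concluded that the two helpful features would outweigh that cost. For the overall energy, the forecaster reasoned that the new oxygen-hydrogen bond would be strong and the new carbon-sulfur pi bond weak. The bonds lost would be a carbon-hydrogen bond and a weak sulfur-sulfur bond. Conjugation with the phenyl ring should help the product. One molecule splitting into two should cost energy when only electronic energy counts, so the forecaster expected a step that takes in energy overall.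

Here the level is ωB97M-V/def2-TZVP//B3LYP-D3(BJ)/def2-SVP in the gas phase, energies are told in electronic energy and a barrier is measured from the reactant at its lowest located minimum, save where something else is named. The saddle point stands at a barrier of 26.0 kcal/mol above the reactant at its lowest located minimum, in electronic energy at ωB97M-V/def2-TZVP//B3LYP-D3(BJ)/def2-SVP in the gas phase. On the height of the climb, the blind forecast of 24.0 kcal/mol for the barrier in electronic energy above the reactant at its lowest located minimum at ωB97M-V/def2-TZVP//B3LYP-D3(BJ)/def2-SVP in the gas phase lies 2.0 kcal/mol under the calculated value and counts as a hit.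

Next in line comes a barrier of 22.9 kcal/mol above the reactant at its lowest located minimum, in electronic energy with zero-point energy at ωB97M-V/def2-TZVP//B3LYP-D3(BJ)/def2-SVP in the gas phase. The enthalpy of activation is the heat content of the transition state minus that of the reactant, with zero-point and thermal terms included in both. The calculation then has a barrier of 22.5 kcal/mol above the reactant at its lowest located minimum, in enthalpy at ωB97M-V/def2-TZVP//B3LYP-D3(BJ)/def2-SVP in the gas phase. Going on to free energy, the step shows a barrier of 23.1 kcal/mol above the reactant at its lowest located minimum, in free energy (harmonic, 1 atm) at ωB97M-V/def2-TZVP//B3LYP-D3(BJ)/def2-SVP in the gas phase. The Grimme treatment of low modes yields a barrier of 23.2 kcal/mol above the reactant at its lowest located minimum, in free energy (low modes after Grimme, 1 atm) at ωB97M-V/def2-TZVP//B3LYP-D3(BJ)/def2-SVP in the gas phase. On the other standard state, the harmonic treatment yields a barrier of 23.1 kcal/mol above the reactant at its lowest located minimum, in free energy (harmonic, 1 M) at ωB97M-V/def2-TZVP//B3LYP-D3(BJ)/def2-SVP in the gas phase. The Grimme treatment there yields a barrier of 23.2 kcal/mol above the reactant at its lowest located minimum, in free energy (low modes after Grimme, 1 M) at ωB97M-V/def2-TZVP//B3LYP-D3(BJ)/def2-SVP in the gas phase.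

Now the electronic method changes. Level after level on the same structures (the saddle point and the minima on both sides, from B3LYP-D3(BJ)/def2-SVP), the barrier in electronic energy above the reactant at its lowest located minimum in the gas phase reads 13.2 kcal/mol at B3LYP-D3(BJ)/def2-SVP, 17.4 kcal/mol at B3LYP-D3(BJ)/6-31G(d), 21.6 kcal/mol at PBE0-D3(BJ)/def2-TZVP, 25.5 kcal/mol at ωB97X-D/def2-TZVP and 26.0 kcal/mol at ωB97M-V/def2-TZVP. Three of these levels can each be set against the one that made the geometries. In the first comparison, with B3LYP-D3(BJ)/def2-SVP as the reference, B3LYP-D3(BJ)/6-31G(d)//B3LYP-D3(BJ)/def2-SVP gives a barrier, counted from the reactant at its lowest located minimum, that is 4.2 kcal/mol higher, in electronic energy in the gas phase. In the second, with B3LYP-D3(BJ)/def2-SVP as the reference, PBE0-D3(BJ)/def2-TZVP//B3LYP-D3(BJ)/def2-SVP gives a barrier, counted from the reactant at its lowest located minimum, that is 8.4 kcal/mol higher, in electronic energy in the gas phase. In the third, with B3LYP-D3(BJ)/def2-SVP as the reference, ωB97X-D/def2-TZVP//B3LYP-D3(BJ)/def2-SVP gives a barrier, counted from the reactant at its lowest located minimum, that is 12.3 kcal/mol higher, in electronic energy in the gas phase.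

Continuum solvent comes last. The barrier, counted from the reactant at its lowest located minimum, rises by 1.2 kcal/mol on the way from the gas phase into a conductor-like polarizable continuum model of acetonitrile, at B3LYP-D3(BJ)/def2-SVP, in electronic energy, and the barrier, counted from the reactant at its lowest located minimum, rises by 1.2 kcal/mol on the way from the gas phase into the SMD (solvation model based on density) continuum model of acetonitrile, at B3LYP-D3(BJ)/def2-SVP, in electronic energy. With the other solvent, the barrier, counted from the reactant at its lowest located minimum, moves by 0.7 kcal/mol on the way from the gas phase into a conductor-like polarizable continuum model of toluene, at B3LYP-D3(BJ)/def2-SVP, in electronic energy: the two values count as about the same, and the barrier, counted from the reactant at its lowest located minimum, moves by 0.3 kcal/mol on the way from the gas phase into the SMD (solvation model based on density) continuum model of toluene, at B3LYP-D3(BJ)/def2-SVP, in electronic energy: the two values count as about the same.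

The path closes with a 0.4 kcal/mol reaction energy between the minima at the two ends of the path, in electronic energy at ωB97M-V/def2-TZVP//B3LYP-D3(BJ)/def2-SVP in the gas phase. Its counterpart is a -12.6 kcal/mol reaction energy between the minima at the two ends of the path, in electronic energy at B3LYP-D3(BJ)/def2-SVP in the gas phase. The separated molecules show a 9.8 kcal/mol reaction energy between the separate, relaxed molecules of the two sides, in electronic energy at ωB97M-V/def2-TZVP//B3LYP-D3(BJ)/def2-SVP in the gas phase. The blind forecast of 8.0 kcal/mol for the reaction energy in electronic energy between the separate, relaxed molecules of the two sides at ωB97M-V/def2-TZVP//B3LYP-D3(BJ)/def2-SVP in the gas phase lies 1.8 kcal/mol under the calculated value and counts as a hit.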